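Question: describe, from the reactant end to the product end, how the ring closure `C[C@H]1CC/[C:5](=[O+:4]/[O-:7])N1>>CC1CC[C:5]2(N1)[O:7][O:4]2` runs along its path, and give its barrier.

Two bonds are in play. C5-O7 forms, and C5-O4 drops to a single bond. In the reactant `C[C@H]1CC/[C:5](=[O+:4]/[O-:7])N1` the carbon C5 belongs to a ring of five atoms, where it has a methylene carbon on one side and the ring nitrogen on the other. Outside that ring it carries a double bond to O4. O4 has a formal positive charge and is joined to the end oxygen O7, which has a formal negative charge. O7 is bonded to O4 alone. In the product `CC1CC[C:5]2(N1)[O:7][O:4]2` both formal charges are gone, O7 is bonded to C5 as well as to O4, and the three atoms C5, O4 and O7 make a small ring. This new ring shares the single atom C5 with the nitrogen ring, so the product is a spiro compound. The oxygen-oxygen link is drawn single on both sides of the arrow. The reacting atoms at the transition state form the same ring of three atoms.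

The drawn structures leave several things open. How long is C5-O7 where the stretch of bond change opens, and what is the energy there? Where on that stretch does the transition state lie? Does the bond change run in one stage or in several? How high is the barrier? Where does the energy stand when the small ring is all but closed?

Two conventions come before the numbers. On energies, barriers are counted from the minimum at the reactant end of the path; unless something else is named they are given in electronic energy, in the gas phase, at B3LYP-D3(BJ)/def2-SVP. On bonding, the bond orders are of Wiberg's kind, in the IAO basis.

The thing to watch in the molecule is the distance between the end oxygen and the carbon that it has to reach. The calculation gives the opening of the stretch as follows: at 3% of the stretch of the path in which the bonds change the electronic energy at B3LYP-D3(BJ)/def2-SVP in the gas phase is 19.6 kcal/mol above the minimum at the reactant end of the path, with C5-O7 at 2.06 Å (bond order 0.18).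

Next comes the question of where the saddle point stands. According to the calculation, the transition state lies at 9% of the stretch of the path in which the bonds change. In terms of bonding, judged by how far the bond changes have come, the transition state is early. For the height of that point the calculation gives a barrier of 19.7 kcal/mol in electronic energy above the minimum at the reactant end of the path at B3LYP-D3(BJ)/def2-SVP in the gas phase. With the energy taken again on the same geometries, it gives a barrier of 19.1 kcal/mol in electronic energy above the minimum at the reactant end of the path at ωB97M-V/def2-TZVP//B3LYP-D3(BJ)/def2-SVP in the gas phase.

Now the course of the bond change past the saddle point. As the calculation has it, along the path the bonds change in one stage. For the new bond itself, the calculation finds that C5-O7 is half changed at 48% of the stretch of the path in which the bonds change.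

What remains is the product end, where the point to look at is again the new carbon-oxygen contact and the energy that goes with it. There the calculation finds that at 98% of the stretch of the path in which the bonds change the electronic energy at B3LYP-D3(BJ)/def2-SVP in the gas phase is -2.5 kcal/mol above the minimum at the reactant end of the path, with C5-O7 at 1.46 Å (bond order 0.84).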